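`[CoH:3]<-1(<-[CH:1](Cc2c(n3c(nc2OC)nc(c3)-c2nc(on2)C)C)=[CH2:5]1)(<-[P:4](C)(C)C)(<-[C-]#[O+])<-[C-]#[O+]`

Start with the organic partner: an alkene, C1-C5, held side-on by Co3, with a methylene group on C1 leading to a fused imidazopyrimidine that bears methoxy, methyl and methyloxadiazole groups. You asked what this step does, and the drawing is the place to begin: `[CoH:3]<-1(<-[CH:1](Cc2c(n3c(nc2OC)nc(c3)-c2nc(on2)C)C)=[CH2:5]1)(<-[P:4](C)(C)C)(<-[C-]#[O+])<-[C-]#[O+]>>[Co:3](<-[C-]#[O+])(<-[P:4](C)(C)C)([C@@H:1](Cc1c(C)n2cc(-c3noc(C)n3)nc2nc1OC)[CH3:5])<-[C-]#[O+]`

What happens here is a hydride shift from cobalt to the end carbon of a bound alkene. Read the metal next. In the starting complex Co3 carries trimethylphosphine and two carbon monoxide ligands, and H3 is bonded to the same cobalt as a hydride. In the end form, C1 is bonded to Co3 as an alkyl carbon, and C5 has become a methyl carbon carrying the former H3. C5-H3 forms while Co3-H3 and Co3-C5 turn into an agostic contact. Energies and structures stem from OrbMol v2 (a neural network potential); OrbMol v2 imitates ωB97M-V/def2-TZVPD, and a small network trained at that level on similar steps corrected both geometries and energies.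

Now the questions the drawing leaves open. Does the cobalt let go of the new methyl group entirely? The drawing leaves it out, but at the end H3 and C5 are still held by Co3, an agostic contact. Where does the phosphine stand? At the start P4 stands opposite H3 on Co3, and at the end it stands beside H3. How does the alkene lie? At the start the alkene lies across the line from Co3 to H3, and at the transition state it is still partly turned. What else was tried? Forms with the ligands rearranged were not computed, and no other reactive group of the molecule was tested. Which spin state applies? All three points were computed as singlets.

Follow the moving hydrogen through the three points. At the start Co3-H3 is 1.46 Å, at the transition state 1.49 Å, at the end 1.74 Å. C5-H3 moves from 1.61 Å in the transition structure to 1.17 Å at the end. Then look at the carbons. At the saddle point Co3-C5 stands at 2.08 Å; it is 2.06 Å at the start and 2.19 Å at the end. C1-C5 comes to 1.41 Å in the transition state, against 1.40 Å at the start and 1.50 Å at the end, and Co3-C1 moves from 2.05 Å at the saddle point to 1.95 Å at the end. Angles at Co3 and H3 complete the picture. The angle C1-Co3-H3 is 85° at the saddle, and at the saddle point the angle Co3-H3-C5 comes to 84°.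

What does the step cost? Barriers count from the starting form, in gas-phase electronic energy. The hydride shift needs a climb of 11.6 kcal/mol to the saddle point. One starting conformer stands behind the barrier. Counted from the start, the final form is 2.1 kcal/mol higher, and the profile gives 9.5 kcal/mol for the reverse step. Zero-point energy is not part of the electronic energies, and a hydrogen moves in this step. Which carbon ends on cobalt was set by the drawing and not found by the calculation.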